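`C[N+:2]([C-:9](C1CC1)[CH:5]=[CH2:7])=[CH2:8]`

Look at the reacting atoms: C9 carries a cyclopropyl group and a vinyl group made up of C5 and C7, while N2 carries a methyl group and is double-bonded to C8, a methylene end: `C[N+:2]([C-:9](C1CC1)[CH:5]=[CH2:7])=[CH2:8]>>C[N:2]1[C:9](C2CC2)=[CH:5][CH2:7][CH2:8]1`. The step drawn here, read from left to right, is a 1,5-electrocyclisation of a C-vinyl azomethine ylide. Left side: net neutral, with a formal plus on N2 and a formal minus on C9, and the five-atom chain C8, N2, C9, C5, C7 is open at both ends. Right side: no formal charges, and those same five atoms form a five-membered ring. The one new bond is C8-C7, joining the methylene end on nitrogen to the far carbon of the vinyl group. No bond is lost outright. N2-C8 drops to a single bond, C5-C7 drops to a single bond, and C9-C5 rises to a double bond. C7 and C8 are now ring methylene carbons, and N2 has three single bonds. The geometries come from B3LYP-D3(BJ)/def2-SVP and stay the same at both levels; by reaction energy is meant the difference between the reactant and the product, each at its lowest located minimum; the energies are electronic, in the gas phase. The reaction energy of this step is -41.6 kcal/mol at M06-2X/def2-TZVP, -46.1 kcal/mol at ωB97M-V/def2-TZVP, a shift of -4.5 kcal/mol. For this class (124 counted steps), the shift has its median at -3.5 kcal/mol; -4.4 kcal/mol to -2.1 kcal/mol holds eight of ten; among those counted, this step lies under that span. As to a further step of the class, take 3.5 kcal/mol off its reaction energy at M06-2X/def2-TZVP to estimate the one at ωB97M-V/def2-TZVP, with a margin of 1.4 kcal/mol (how far that span reaches from its median); the margin tells how well the one level can stand in for the other in this class, not how accurate either is. Worked on this step, -41.6 kcal/mol less 3.5 kcal/mol makes -45.1 kcal/mol; at ωB97M-V/def2-TZVP the calculation gives -46.1 kcal/mol; the two values lie 1.0 kcal/mol apart, inside the margin; since the margin is the span's longer side, a step beyond the end nearer the median can still lie inside it.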